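One bond has to form and two have to break in `COC(OC)[C:1]1([C:9](=[O:7])[N-:6][Cl:5])CC1>>COC(OC)[C:1]1([N:6]=[C:9]=[O:7])CC1.[Cl-:5]`: C1-N6 forms, C1-C9 breaks, N6-Cl5 breaks. As drawn, from left to right, this step is a Hofmann rearrangement of an N-haloamide anion to an isocyanate and a halide ion.

Take nothing on trust and read the atoms first. The reactant `COC(OC)[C:1]1([C:9](=[O:7])[N-:6][Cl:5])CC1` holds a three-membered carbon ring. C1 is one of the ring atoms, and it also bears a carbon with two methoxy groups and the carbonyl carbon C9. C9 carries O7 by a double bond and N6 by a single bond. N6 bears the formal negative charge and holds Cl5. In `COC(OC)[C:1]1([N:6]=[C:9]=[O:7])CC1`, N6 stands on C1, C9-N6 rises to a double bond, and O7 stays on C9. Cl5 leaves as `[Cl-:5]`. C1 is joined to C9 on one side and to N6 on the other, so it trades one neighbour for another. Check the atoms: the carbon ring and the two methoxy groups stand on both sides as drawn, and the only atom to leave is Cl5. The drawing gives the two ends and nothing between them. What is open is where the transition state lies, how high it stands, and whether these bonds change together or one after the other.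

First the terms for all that comes. Unless something else is named, an energy here is an electronic energy at B3LYP-D3(BJ)/ma-def2-SVP (with p functions on hydrogen) in a conductor-like polarizable continuum model of water and a barrier is counted from the minimum at the reactant end of the path; the geometries were optimised in that medium too. The bond orders are of Wiberg's kind, in the IAO basis.

Look at N6. How far does it stand from C1, and how far from Cl5? 26% of the way along the stretch of the path in which the bonds change, the electronic energy at B3LYP-D3(BJ)/ma-def2-SVP (with p functions on hydrogen) in a conductor-like polarizable continuum model of water lies 12.8 kcal/mol above the minimum at the reactant end of the path; C1-N6 measures 2.13 Å (bond order 0.16), C1-C9 measures 1.60 Å (0.76), N6-Cl5 measures 2.28 Å (0.55).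

Where does the transition state lie? The transition state comes at 38% of the stretch of the path in which the bonds change. How high does it stand? The calculation gives a barrier that comes to 15.1 kcal/mol in electronic energy above the minimum at the reactant end of the path at B3LYP-D3(BJ)/ma-def2-SVP (with p functions on hydrogen) in a conductor-like polarizable continuum model of water, set beside a barrier that comes to 22.3 kcal/mol in electronic energy above the minimum at the reactant end of the path at ωB97M-V/def2-TZVP//B3LYP-D3(BJ)/ma-def2-SVP (with p functions on hydrogen) in a conductor-like polarizable continuum model of water. And how far have the bond changes themselves come there? Judged by how far the bond changes have come at the transition state, 42% on average (under 40% early, over 60% late), the transition state is central; the per cent of the stretch says where it lies on the way, which is another measure.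

Do the bonds change together or one after the other? Along the path C1-N6 lags behind N6-Cl5, and along the path N6-Cl5 changes before C1-C9. What of C1-C9 against C1-N6 at the saddle point? At the transition state, C1-C9 and C1-N6 are about equally far along. Where does each of the three bonds reach the midpoint of its change? N6-Cl5 reaches half of its change at 31% of the stretch of the path in which the bonds change, C1-C9 reaches half of its change at 49% of that stretch and C1-N6 reaches half of its change at 52% of that stretch. The path has a single stage.

What is left of N6-Cl5 and C1-C9 at a point further on? 76% of the way along the stretch of the path in which the bonds change, the electronic energy at B3LYP-D3(BJ)/ma-def2-SVP (with p functions on hydrogen) in a conductor-like polarizable continuum model of water lies 13.1 kcal/mol below the minimum at the reactant end of the path; C1-N6 measures 1.58 Å (bond order 0.79), C1-C9 measures 1.95 Å (0.15), N6-Cl5 measures 2.86 Å (0.01). The path goes on beyond the point at 76% of that stretch: the energy there is still 33.6 kcal/mol above the minimum at the product end of the path. For the whole step the calculation finds a -46.7 kcal/mol reaction energy in electronic energy between the minima at the two ends of the path at B3LYP-D3(BJ)/ma-def2-SVP (with p functions on hydrogen) in a conductor-like polarizable continuum model of water. With the geometries unchanged, a better level, ωB97M-V/def2-TZVP, gives this step a reaction energy of -39.0 kcal/mol.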